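`Br[C:1]#[N+:6][O-:3].FC(F)(F)[CH:4]=[O:8]`

Two bonds have to be made, C1-O8 and O3-C4, in the reaction `Br[C:1]#[N+:6][O-:3].FC(F)(F)[CH:4]=[O:8]>>FC(F)(F)[C@H:4]1[O:3][N:6]=[C:1](Br)[O:8]1`. The step drawn here, read from left to right, is a 1,3-dipolar cycloaddition of a nitrile oxide to a carbonyl group. One molecule is a nitrile oxide with bromine on its carbon: C1 carries the bromine and is drawn triply bonded to N6, which bears a positive formal charge, and N6 is bonded to O3, which bears a negative one. The other molecule is trifluoroacetaldehyde, whose carbonyl carbon C4 carries one hydrogen and the trifluoromethyl group and is drawn doubly bonded to O8. The new bonds pair the carbon end of the nitrile oxide with the carbonyl oxygen, and its oxygen end with the carbonyl carbon. O8-C4 drops to a single bond, and C1-N6 is drawn double in the product. The product carries no formal charges. It is a five-membered ring of C4, O3, N6, C1 and O8. C4 bears the ring oxygens O3 and O8 beside its hydrogen and the trifluoromethyl group, and it is drawn as a stereocentre of one configuration. A barrier is counted from the separated molecules; every structure stays as optimised in the gas phase; a solvent model changes the energy alone; every barrier here is an electronic energy at B3LYP-D3(BJ)/def2-SVP. This step has a barrier of 4.6 kcal/mol in the gas phase and one of 5.7 kcal/mol in a conductor-like polarizable continuum model of toluene: a change of +1.1 kcal/mol. With 72 steps of this class counted, the same change of medium shifts the barrier by +1.5 kcal/mol in the median, and by +1.2 kcal/mol to +1.9 kcal/mol in eight of ten; this step, itself counted, lies below that span. Turning to a further step of this class, the estimate of the barrier in the conductor-like model of toluene is the value in the gas phase plus 1.5 kcal/mol, the margin being 0.4 kcal/mol, the span's greatest distance from the median; the margin takes up the spread of the shift: how near a continuum model comes to a real solvent is another matter. This step's barrier by the rule is 4.6 kcal/mol plus 1.5 kcal/mol, which is 6.1 kcal/mol; the barrier computed in the conductor-like model of toluene is 5.7 kcal/mol, so that 0.4 kcal/mol lies between the two, inside the margin; without the 1.5 kcal/mol of the rule the gap is 1.1 kcal/mol; a step past the span's end nearer the median may still be inside the margin, which goes by the longer side.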